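The bonds to be made and broken can be read from the labels of `[CH3:9][OH:8].CC(C)C[C:2](C1CC1)=[O:4]>>[CH2:9]=[O:8].CC(C)C[C@@H:2](C1CC1)[OH:4]`: H9-C2 and H8-O4 form, and H9-C9 and O8-H8 break. The step drawn here, read from left to right, is an uncatalysed transfer of two hydrogens from an alcohol to a carbonyl group. The alcohol is methanol, `[CH3:9][OH:8]`. Its carbon C9 carries three hydrogens and the oxygen O8. H9 is one of the three hydrogens, and the other two stand on C9 unnamed, with no bond of theirs among the changes as drawn. O8 is bonded to C9 and to H8 and to nothing else. The carbonyl partner is the ketone `CC(C)C[C:2](C1CC1)=[O:4]`. Its carbonyl carbon C2 is doubly bonded to O4 and has two carbon substituents. One is a cyclopropyl group, a three-membered ring joined to C2 through one of its ring carbons. The other is an isobutyl group, joined to C2 through a methylene carbon, with a branching carbon beyond it that carries two methyl groups. Neither substituent bears a heteroatom. In the ketone, C2 bears no hydrogen, and O4 bears none. On the right stand formaldehyde, `[CH2:9]=[O:8]`, and the secondary alcohol `CC(C)C[C@@H:2](C1CC1)[OH:4]`. In formaldehyde, C9-O8 rises to a double bond, and C9 keeps its two unnamed hydrogens. In the alcohol, C2-O4 drops to a single bond, C2 now bears the former H9, and O4 bears the former H8 as a hydroxyl group. C2 now carries four different groups, and the drawing gives it one definite configuration. On geometries from B3LYP-D3(BJ)/def2-SVP throughout: electronic energies in the gas phase, with barriers from the separated molecules. From M06-2X/def2-TZVP to ωB97M-V/def2-TZVP this step's barrier goes from 32.8 kcal/mol to 34.1 kcal/mol: by +1.3 kcal/mol. Of its class 123 steps are computed alike: for them that move has a median of +1.3 kcal/mol, and eight of ten lie between +1.0 kcal/mol and +1.6 kcal/mol: this step lies inside that span. What to allow for on a next step of this class computed alike: 0.3 kcal/mol around the barrier at M06-2X/def2-TZVP with the class's median added, as in eight of ten or more of these steps. On this step itself 32.8 kcal/mol with the median added gives 34.1 kcal/mol, 0.0 kcal/mol from the 34.1 kcal/mol at ωB97M-V/def2-TZVP: within that allowance; taken as it is, the barrier at M06-2X/def2-TZVP misses that at ωB97M-V/def2-TZVP by 1.3 kcal/mol; this step is itself among the 123 steps counted.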